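`C[CH:5]1O[C:2](N)=[N:6][CH2:8]1`

C5-C2 has to be made and C5-C8 has to be broken in the reaction `C[CH:5]1O[C:2](N)=[N:6][CH2:8]1>>C[CH:5]1O[C:2]1(N)[N:6]=[CH2:8]`. The reactant is a five-membered ring: the ring oxygen joins C5 to C2, N6 joins C2 to C8, and C8 is bonded to C5. C5 carries the methyl group and C2 the amino group. In the product, the ring oxygen, C5 and C2 make up a three-membered ring, and N6 stands outside that ring as a substituent on C2, with C8 as its methylene end. C8-N6 rises to a double bond and C2-N6 drops to a single bond. C2 has three neighbours in the reactant: the ring oxygen, N6 and the amino nitrogen. In the product it has four, with C5 as the new one. C8 has two neighbours among the heavy atoms in the reactant, C5 and N6, and in the product only N6 remains. C5 exchanges C8 for C2 as its bonding partner, and the reacting atoms C5, C2, N6 and C8 form a ring of four atoms at the transition state.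

Progress at C5-C2 and C5-C8 is read from lengths and bond orders; by bond order is meant the Wiberg bond order in the IAO basis. For the path itself, what follows is electronic energy at B3LYP-D3(BJ)/def2-SVP in the gas phase wherever nothing else is named, with each barrier counted from the minimum at the reactant end of the path. Atom C5 with its two partners C2 and C8 is the place to look, and at 1% of the stretch of the path in which the bonds change the electronic energy at B3LYP-D3(BJ)/def2-SVP in the gas phase is 26.9 kcal/mol above the minimum at the reactant end of the path, with C5-C2 at 2.22 Å (bond order 0.01), C5-C8 at 1.88 Å (0.88).

Do C5-C2 and C5-C8 change together or one after the other? Along the path C5-C8 changes before C5-C2. C5-C8 is half changed at 40% of the stretch of the path in which the bonds change.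

Where on this stretch does the transition state lie? The transition state comes at 66% of that stretch, and judged by how far the bond changes have come, the transition state is late. How high does it stand? The climb to the saddle point comes out as a barrier of 81.8 kcal/mol in electronic energy above the minimum at the reactant end of the path at B3LYP-D3(BJ)/def2-SVP in the gas phase. Beside it stands a barrier of 90.1 kcal/mol in electronic energy above the minimum at the reactant end of the path at ωB97M-V/def2-TZVP//B3LYP-D3(BJ)/def2-SVP in the gas phase.

Turning to the new bond, C5-C2 is half changed at 74% of the stretch of the path in which the bonds change. Back at C5, with C2 and C8 as its partners, at 99% of the stretch of the path in which the bonds change the electronic energy at B3LYP-D3(BJ)/def2-SVP in the gas phase is 64.8 kcal/mol above the minimum at the reactant end of the path, with C5-C2 at 1.67 Å (bond order 0.80), C5-C8 at 2.90 Å (0.01). At 99% of that stretch the path is not yet at its end: the energy there lies 24.5 kcal/mol above the minimum at the product end of the path. The calculation finds a 40.3 kcal/mol reaction energy in electronic energy between the minima at the two ends of the path at B3LYP-D3(BJ)/def2-SVP in the gas phase.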